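Student: In this shift of the methylamino group, which atom of the three-carbon chain between the two ends is most negative at the transition state of the three places?

Tutor: The reaction as drawn is `C[C:9](C)=[CH:3][CH:5](O)[NH:6]C>>C[C:9](C)(/[CH:3]=[CH:5]/O)[NH:6]C`. The starting molecule has a carbon bearing a hydroxyl group and a methylamino group, joined to an alkene whose other end holds two methyl groups. In the product the nitrogen sits on that dimethyl carbon, and the double bond lies next to the hydroxyl group. C9-N6 forms and N6-C5 breaks; the reacting atoms close a ring of four atoms at the transition state.

Reactant end of the path, transition state, product end: in that order, the labelled atoms' IAO charges, at B3LYP-D3(BJ)/def2-SVP, in e: C9 0.05, 0.19, 0.16; C3 -0.20, -0.56, -0.25; C5 0.18, 0.22, 0.07; N6 -0.40, -0.25, -0.40.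

C3 is the alkene carbon with one hydrogen, the middle atom of the chain, and N6 is the nitrogen of the methylamino group: of the three places it is at the transition state that C3 is most negative: by 0.36 e against the reactant end of the path, by 0.31 e against the product end; of the three places it is at the transition state that N6 is most positive: by 0.15 e against the reactant end of the path, by 0.15 e against the product end. C9 is the alkene carbon that holds the two methyl groups, and among the labelled atoms C9 and N6 have become more positive on the way to the transition state, by 0.14 e and 0.15 e, more than any other. Signs left aside, there is more charge on the labelled atoms at the transition state than at the reactant end of the path or at the product end.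

Once more in the order reactant end of the path, transition state, product end, the bonds that change have these Wiberg orders (IAO basis, at B3LYP-D3(BJ)/def2-SVP): C9-N6 0.01, 0.64, 0.99; N6-C5 1.02, 0.75, 0.01; C9-C3 1.86, 1.18, 0.98; C5-C3 1.00, 1.10, 1.83.

C9-N6 joins the nitrogen to the dimethyl carbon, and N6-C5 ties it to the carbon bearing the hydroxyl group; of the bonds that form or break, C9-N6, which forms, has come furthest at the transition state, 64% of its change in bond order, and N6-C5, which breaks, least, 27%. Added up over the changing bonds that end at one atom, the Wiberg orders at the reactant end of the path, at the transition state and at the product end come to: C3 (C9-C3 and C5-C3): 2.86, 2.28, 2.81, lowest at the transition state; N6 (C9-N6 and N6-C5): 1.03, 1.39, 1.00, highest at the transition state; C9 (C9-N6 and C9-C3): 1.87, 1.82, 1.97, at the transition state neither lowest nor highest by as much as 0.10. Lowest at the transition state, by 0.10 or more against both ends, in 95, neither lowest nor highest by that much in 5, highest in 0: that is how the sum of the orders of an atom's changing bonds stands in every 100 labelled atoms, in the steps computed for this set as this one was, that have two or more such bonds and are more negative at the transition state than at either end of the path; C3 is among the 95 with the lowest sum at the transition state.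

For the passage of the methylamino group across the four-atom ring the calculation gives a barrier in electronic energy above the minimum at the reactant end of the path at ωB97M-V/def2-TZVP//B3LYP-D3(BJ)/def2-SVP in the gas phase that comes to 64.7 kcal/mol.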